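The forecaster could see the two structures and the bonds that change, along with the level and the medium. It could see no number of the calculation. The reaction as drawn is `N=[C:3](N)[NH2:8].C=[CH:2][N:4](C)O>>[H]/N=[C:3](/N)[N:4](C)O.C=[CH:2][NH2:8]`. Partner A is `N=[C:3](N)[NH2:8]`, which bears C3 and N8, and partner B is `C=[CH:2][N:4](C)O`, which bears C2 and N4.

Which atoms trade places? On the left N8 sits on C3 and N4 sits on C2; on the right N4 sits on C3 and N8 sits on C2. C3 also carries a doubly bonded nitrogen and a second amino group. C2 is a vinyl carbon, and N4 carries a methyl group and a hydroxyl group. So C2-N8 and N4-C3 form, and C3-N8 and N4-C2 break.

What should this exchange cost? The forecaster pictured C2, N8, C3 and N4 in one ring with all four bonds partly made. It reasoned that no simple nucleophile would be attacking an open electrophile here. C3 was thought to be tied up in a delocalised unit. C2 was expected to resist a new sigma partner during the loss of its own nitrogen. The forecaster argued that the hydroxyl group would make N4 a poorer donor than a plain amine. The forecaster reasoned that a four-centre exchange would be costly because the orbitals could not reach good overlap for both forming bonds at once. The forecaster concluded that the step would need a costly climb from the complex of the two partners.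

Where on the path should the transition state stand? The forecaster reasoned that one amino group would be swapped for a rather similar one. The two ends of the path should then lie close in energy. The forecaster concluded that the transition state would be central.

How long should the partial bonds at N4 be? The forecaster reasoned that N4-C2 and N4-C3 would stretch to almost the same length in an essentially symmetric ring.

Now to the energies. Barriers are counted from the complex of the two partners; unless something else is named they are given in electronic energy, in the gas phase, at ωB97M-V/def2-TZVP//B3LYP-D3(BJ)/def2-SVP. The exchange as a whole carries a reaction energy in electronic energy between the minima at the two ends of the path at ωB97M-V/def2-TZVP//B3LYP-D3(BJ)/def2-SVP in the gas phase that comes to -3.9 kcal/mol. The climb comes out as a barrier in electronic energy above the complex of the two partners at ωB97M-V/def2-TZVP//B3LYP-D3(BJ)/def2-SVP in the gas phase that comes to 79.6 kcal/mol. The blind forecast of 55.0 kcal/mol for the barrier in electronic energy above the complex of the two partners at ωB97M-V/def2-TZVP//B3LYP-D3(BJ)/def2-SVP in the gas phase was 24.6 kcal/mol too low.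

Next, the distances at N4. The optimised structure has N4-C3 at 2.06 Å at the transition state. The forecast of 1.97 Å for N4-C3 was 0.09 Å too short, which counts as a hit. The other bond at N4 starts as N4-C2 at 1.38 Å at the reactant end of the path and appears as N4-C2 at 1.94 Å at the transition state. The forecast of 1.95 Å for N4-C2 was 0.01 Å too long, which counts as a hit. The two bonds at N8 stand as C2-N8 at 1.50 Å and C3-N8 at 1.56 Å.

How much charge has passed between the partners? Throughout, the charges are IAO charges and the bond orders are of Wiberg's kind, in the IAO basis, at B3LYP-D3(BJ)/def2-SVP. Partner A has given up 0.38 e of charge at the transition state, and partner B has taken up 0.38 e of charge at the transition state. The calculation places N8 with a charge of -0.51 e at the reactant end of the path and N8 with a charge of -0.22 e at the transition state. Its counterpart is N4 with a charge of 0.00 e at the reactant end of the path, beside N4 with a charge of -0.19 e at the transition state.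

How far has each bond come? The pair that forms shows an N4-C3 bond order of 0.28 and a C2-N8 bond order of 0.90. The pair that breaks shows a C3-N8 bond order of 0.78 and an N4-C2 bond order of 0.41. In the calculation, N4-C3 has covered 26% of the way to its product bond order, and C2-N8 has covered 74% of the way to its product bond order. Likewise, C3-N8 has covered 31% of the way to its product bond order, and N4-C2 has covered 64% of the way to its product bond order. Along the path the bonds change in one stage, and along the path C2-N8 changes before N4-C3. Along the path N4-C3 and C3-N8 change together.

What, then, is the place of the saddle point on the path? On average the four forming and breaking bonds stand at 49% of their change in bond order at the transition state, with a synchronicity of 0.72 at the transition state. The blind forecast that the transition state would be central holds: the transition state is central.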